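`CC(C)O[C:2]1=[CH:9][CH:6]=[CH:4][C@@:1]1(C)[CH:7]=O`

A: Start with the groups. C1 carries a methyl group and a formyl group, whose carbon is C7, and its ring neighbour C2 carries an isopropoxy group. C4, the other ring neighbour of C1, bears one hydrogen. The ring has five carbon atoms.

B: What does the step do with them? Show it.

A: The step as drawn is `CC(C)O[C:2]1=[CH:9][CH:6]=[CH:4][C@@:1]1(C)[CH:7]=O>>CC(C)O[C:2]1=[C:1](C)[C@H:4]([CH:7]=O)[CH:6]=[CH:9]1`. The step drawn here, read from left to right, is a [1,5]-sigmatropic shift of an acyl group around a cyclopentadiene ring.

B: Which bonds are involved?

A: C7-C4 forms and C7-C1 breaks. Around the ring, C1-C2 rises to a double bond and C6-C9 rises to a double bond, while C4-C6 drops to a single bond and C9-C2 drops to a single bond. The methyl group stays on C1 and the isopropoxy group stays on C2.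

B: What would one expect from the structures alone, before any calculation?

A: The forecaster reasoned that C7 would offer a low-lying empty orbital on the carbonyl. The diene should donate into that orbital in the bridging geometry. The isopropoxy group on C2 should push electron density into the diene and lower the barrier further. That barrier was expected to stay below that of a methyl shift.

B: And the two bonds to C7, would either one lead?

A: The forecaster reasoned that the ring geometry would force the two partial bonds to comparable lengths at the saddle point. It concluded that neither bond change would lead. It expected breaking and forming to run together through one bridged transition state, with no intermediate or shoulder. It expected that state to lie in the central region of the path.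

B: Then let us walk the path. What are the terms?

A: Unless the sentence names something else, read every energy as electronic energy at B3LYP-D3(BJ)/def2-SVP in the gas phase and every barrier as measured from the minimum at the reactant end of the path. Bond orders are Wiberg bond orders in the IAO basis and charges are IAO charges.

B: Take C7 between C4 and C1. Where does it stand near the start of the stretch in which the bonds change?

A: At 1% of the stretch of the path in which the bonds change, the electronic energy at B3LYP-D3(BJ)/def2-SVP in the gas phase is 6.2 kcal/mol above the minimum at the reactant end of the path, with C7-C4 at 2.25 Å (bond order 0.08), C7-C1 at 1.57 Å (0.88).

B: Where does the transition state lie?

A: The transition state comes at 41% of the stretch of the path in which the bonds change.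

B: How far have C7-C4 and C7-C1 come by then?

A: The blind forecast that the transition state would be central holds: the two forming and breaking bonds have made 51% of their change in bond order at the transition state, on average: by that measure (under 40% early, over 60% late) it is central; where it lies on the way, in per cent of the stretch, is another measure.

B: Do C7-C4 and C7-C1 change together or one after the other?

A: The blind forecast that the two bonds would change together along the path holds: along the path C7-C4 and C7-C1 change together.

B: How many stages does the path have?

A: The forecast that the path would run in one stage holds: the path has a single stage.

B: How high is the saddle point?

A: The calculation arrives at a barrier that comes to 25.6 kcal/mol in electronic energy above the minimum at the reactant end of the path at ωB97M-V/def2-TZVP//B3LYP-D3(BJ)/def2-SVP in the gas phase. The path itself has a barrier that comes to 22.5 kcal/mol in electronic energy above the minimum at the reactant end of the path at B3LYP-D3(BJ)/def2-SVP in the gas phase. The blind forecast of 19.0 kcal/mol for the barrier in electronic energy above the minimum at the reactant end of the path at B3LYP-D3(BJ)/def2-SVP in the gas phase lies 3.5 kcal/mol under the calculated value.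

B: Now C7-C4 and C7-C1 on the far side of the saddle point. Where do they stand?

A: At 74% of the stretch of the path in which the bonds change, the electronic energy at B3LYP-D3(BJ)/def2-SVP in the gas phase is 10.2 kcal/mol above the minimum at the reactant end of the path, with C7-C4 at 1.57 Å (bond order 0.88), C7-C1 at 2.22 Å (0.09). The path goes on beyond the point at 74% of that stretch: the energy there is still 8.6 kcal/mol above the minimum at the product end of the path. The step has a reaction energy that comes to 1.6 kcal/mol in electronic energy between the minima at the two ends of the path at B3LYP-D3(BJ)/def2-SVP in the gas phase.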